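Question: what barrier does the step `C[C:3]12CO[C:9]1(N)[N:7]2[CH3:2]>>C[C:3]1([CH3:2])CO[C:9](N)=[N:7]1` carry, and what can it tell us about a next step of its kind? The bonds that change in this step: a carbon-carbon bond forms, a carbon-carbon bond breaks, a carbon-nitrogen bond breaks and a carbon-nitrogen single bond becomes a double bond; the members of its class, steps that start from one molecule, drawn from two public data sets and recomputed here, share this pattern. For the class it counts which bonds change and which of them share an atom, nothing else in the molecule; no member has more than 10 non-hydrogen atoms.

The bond to be made is C3-C2, the bonds to be broken are C3-C9 and C2-N7, and C9-N7 rises to a double bond. The reactant is a fused bicycle, in which a three-membered ring of C3, C9 and N7 shares the C3-C9 bond with a four-membered ring. That second ring runs from C3 through a methylene carbon and the ring oxygen to C9, and C3 and C9 are the two fusion atoms. C3 carries a methyl group in addition to its three ring neighbours. C9 is bonded to C3, N7, the ring oxygen and a primary amino group. N7 has the two ring carbons as neighbours, and its third substituent is the methyl carbon C2. At the saddle point, the reacting atoms C3, C2, N7 and C9 form a ring of four atoms. The product has a single five-membered ring made up of C3, the methylene carbon, the oxygen, C9 and N7. In it, C3 bears two methyl groups, C9 bears the amino group and N7 bears no substituent beyond its two ring carbons.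

The geometries come from B3LYP-D3(BJ)/def2-SVP; the barriers, electronic energies in the gas phase, count from the minimum at the reactant end of the path. This step's barrier reads 88.0 kcal/mol at B3LYP-D3(BJ)/def2-SVP and 84.2 kcal/mol at ωB97M-V/def2-TZVP, a move by -3.8 kcal/mol. That move has a median of +2.0 kcal/mol in its class (162 steps computed alike) and runs from -2.4 kcal/mol to +4.5 kcal/mol in eight of ten: this step lies under the lower end of that span. A median move of +2.0 kcal/mol is less than the scatter around it: the allowance counts for more than the median; what carries over to a next step computed alike is the barrier at B3LYP-D3(BJ)/def2-SVP plus the class's median, with an allowance of 4.4 kcal/mol, as an estimate of the barrier at ωB97M-V/def2-TZVP: eight of ten or more of the counted steps lay inside. With nothing added this step's barriers at B3LYP-D3(BJ)/def2-SVP and at ωB97M-V/def2-TZVP lie 3.8 kcal/mol apart; adding the median gives 90.0 kcal/mol and leaves 5.8 kcal/mol: outside the allowance; here the barrier at B3LYP-D3(BJ)/def2-SVP taken as it is lies nearer than the sum. The 162 steps counted include this step.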